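`[CuH:3]<-1<-2(<-[P](C)(c3c([P]2(C)C)cccc3)C)<-[CH:4](CNC(N2[C@H](CC(=N2)c2ccc(cc2)OC)c2ccc(cc2)F)=S)=[CH2:1]1>>[Cu:3]<-1([CH2:1][CH2:4]CNC(=S)N2[C@H](CC(c3ccc(cc3)OC)=N2)c2ccc(cc2)F)<-[P](c2c(cccc2)[P]1(C)C)(C)C`

By the drawing, C4-H3 forms while Cu3-H3 and Cu3-C4 break. What happens here is the shift of a hydride from copper to the inner carbon of a bound alkene. An arrow in the drawing shows a ligand atom that lends electrons to the metal, and neighbouring carbons with arrows are held side-on as one unit. In the starting complex Cu3 holds bis(dimethylphosphino)benzene. The phosphorus atoms of this ligand each carry two methyl groups and sit on neighbouring carbons of one benzene ring, forming a chelate ring with Cu3. Besides the ligand, Cu3 holds H3 and the alkene C4-C1 at the start. C1 is the terminal methylene of the alkene, and C4 is the inner carbon, which carries the side chain. A methylene on C4 leads to a thiourea, whose far nitrogen belongs to a pyrazoline ring with fluorophenyl and methoxyphenyl groups. In the end form, C1 is a methylene held by Cu3 and C4 is a methylene that has gained H3, while the thiourea and the pyrazoline ring stay as drawn.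

The drawing leaves some matters open. Which orientation of the addition is followed here? The direction of addition was set by the drawing and not found by the calculation, and the direction with Cu3 on C4 is not told here. Does the thiourea compete with the alkene? No other reactive group of the molecule was tried. Which spin state does the complex occupy? The complex was taken as a singlet throughout.

Behind both energies and geometries stands a neural network potential named OrbMol v2; the potential was trained to reproduce ωB97M-V/def2-TZVPD, and a small network, taught at that level on copper hydride insertions that leave copper on the inner carbon and on like steps at other metals, but on none that leave copper on the end carbon, corrected both geometries and energies. What happens to the bonds around the copper on the way to the saddle? Cu3-H3 runs from 1.58 Å in the first minimum to 1.61 Å in the transition structure, and in the first minimum Cu3-C4 is 2.14 Å, at the transition state 2.09 Å. What becomes of the alkene? In the first minimum C4-C1 is 1.37 Å, at the saddle point 1.42 Å. How far has H3 come toward C4? C4-H3 is 1.67 Å at the saddle point. What of the second minimum? No bond lengths are given for the end, as too few were checked.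

The zero is the starting form, in gas-phase electronic energy. The hydride shift passes through a saddle point 8.2 kcal/mol above the start. The barrier is that of one initial conformer. The step ends 13.8 kcal/mol below its start, and the copper alkyl faces a barrier that comes to 22.0 kcal/mol for the way back. Zero-point energy is not part of the electronic energies, while a hydrogen moves in this step. Only this step of the cycle was calculated.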